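`CO/[C:4](=[N:8]\C)[N-:9][N+:1]#[C:2]c1ccccc1`

The bonds to be made and rebuilt, C2-N8, C4-N8, N9-C4 and C2-N1, stand between the labelled atoms of this reaction: `CO/[C:4](=[N:8]\C)[N-:9][N+:1]#[C:2]c1ccccc1>>CO[c:4]1[n:8](C)[c:2](-c2ccccc2)[n:1][n:9]1`. As drawn, from left to right, this step is a ring closure of an N-imidoyl nitrile imine to a 4H-1,2,4-triazole.

The reactant is an open chain that runs N8, C4, N9, N1, C2. C4 carries a methoxy group and is double-bonded to N8, which carries a methyl group. C4 is single-bonded to N9, which bears a formal negative charge. N9 is single-bonded to N1, which bears a formal positive charge, and N1 is triple-bonded to C2, which carries a phenyl group. The new bond C2-N8 joins the two ends of this chain, and no bond breaks as drawn. C4-N8 drops to a single bond, N9-C4 rises to a double bond, and C2-N1 drops to a double bond. The product has a new five-membered ring and carries no formal charges; N8 now bears bonds to two ring carbons and its methyl group.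

The two barriers told here count from the reactant at its lowest located minimum; in this class one molecule passes through the saddle point; all at B3LYP-D3(BJ)/def2-SVP in the gas phase, the geometries and harmonic frequencies too. Zero-point energy is what a molecule's vibrations keep at absolute zero; a barrier takes in its change from starting point to saddle point. This step shows 5.7 kcal/mol as electronic barrier and 5.3 kcal/mol with zero-point energy, hence a correction of -0.4 kcal/mol. 65 steps of the class are counted: their median correction is -0.5 kcal/mol, and four of five run from -0.6 kcal/mol to -0.4 kcal/mol; this step's correction lies at the upper end of that range. Taking 0.5 kcal/mol off the electronic barrier of each of these steps gave the one with zero-point energy to within 0.1 kcal/mol in at least four cases in five: the margin to keep. The rule's answer for this step is 5.2 kcal/mol, the calculated barrier 5.3 kcal/mol; they part by 0.1 kcal/mol: inside the margin.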